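The step as drawn is `CCC[CH2:8][OH:1].C[C:3](CC(F)F)=[O:6]>>CCC[CH:8]=[O:1].C[C@@H:3](CC(F)F)[OH:6]`. On the left, C8 carries a propyl chain, the oxygen O1 and the hydrogen H8, and O1 carries H1. C3 carries a methyl group and a methylene group that leads on to a carbon with two fluorines, and it is double-bonded to O6.

As drawn, from left to right, this step is an uncatalysed transfer of two hydrogens from an alcohol to a carbonyl group.

Which bonds have to change? Reading the two sides, H8 moves from C8 to C3, and H1 moves from O1 to O6. H8-C8 and O1-H1 break; H8-C3 and H1-O6 form. C8-O1 rises to a double bond, and C3-O6 drops to a single bond.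

The saddle point of this step and the minima on both sides were optimised at B3LYP-D3(BJ)/def2-SVP in the gas phase. How high is the barrier at that level, and what energy separates the two sides? Energies are given in electronic energy at B3LYP-D3(BJ)/def2-SVP in the gas phase and a barrier is counted from the separated molecules, unless something else is named. The calculation arrives at a barrier that comes to 20.6 kcal/mol above the separated molecules, in electronic energy at B3LYP-D3(BJ)/def2-SVP in the gas phase. For the whole step it finds a reaction energy that comes to 0.6 kcal/mol between the separate, relaxed molecules of the two sides, in electronic energy at B3LYP-D3(BJ)/def2-SVP in the gas phase.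

How far does the barrier differ from level to level? Every other level here is a single point on those geometries.

Take B3LYP/def2-SVP. On those geometries it yields a barrier that comes to 26.7 kcal/mol above the separated molecules, in electronic energy at B3LYP/def2-SVP//B3LYP-D3(BJ)/def2-SVP in the gas phase. Beside it stands a reaction energy that comes to 0.8 kcal/mol between the separate, relaxed molecules of the two sides, in electronic energy at B3LYP/def2-SVP//B3LYP-D3(BJ)/def2-SVP in the gas phase. At B3LYP-D3(BJ)/def2-SVP, in electronic energy, the D3(BJ) dispersion term lowers the barrier, counted from the separated molecules, by 6.1 kcal/mol.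

Which numbers belong to PBE0-D3(BJ)/def2-SVP? Here those geometries return a barrier that comes to 18.5 kcal/mol above the separated molecules, in electronic energy at PBE0-D3(BJ)/def2-SVP//B3LYP-D3(BJ)/def2-SVP in the gas phase. The step carries a reaction energy that comes to 0.8 kcal/mol between the separate, relaxed molecules of the two sides, in electronic energy at PBE0-D3(BJ)/def2-SVP//B3LYP-D3(BJ)/def2-SVP in the gas phase. From B3LYP-D3(BJ)/def2-SVP to PBE0-D3(BJ)/def2-SVP//B3LYP-D3(BJ)/def2-SVP the barrier, counted from the separated molecules, falls by 2.1 kcal/mol; both barriers are in electronic energy in the gas phase.

And ωB97X-D/def2-SVP? The saddle point now stands at a barrier that comes to 24.1 kcal/mol above the separated molecules, in electronic energy at ωB97X-D/def2-SVP//B3LYP-D3(BJ)/def2-SVP in the gas phase. The two sides are separated by a reaction energy that comes to 0.8 kcal/mol between the separate, relaxed molecules of the two sides, in electronic energy at ωB97X-D/def2-SVP//B3LYP-D3(BJ)/def2-SVP in the gas phase. From B3LYP-D3(BJ)/def2-SVP to ωB97X-D/def2-SVP//B3LYP-D3(BJ)/def2-SVP the barrier, counted from the separated molecules, rises by 3.5 kcal/mol; both barriers are in electronic energy in the gas phase.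

Two levels with another basis set remain. What does M06-2X/def2-TZVP return? The same geometries yield a barrier that comes to 28.1 kcal/mol above the separated molecules, in electronic energy at M06-2X/def2-TZVP//B3LYP-D3(BJ)/def2-SVP in the gas phase, and for the step a reaction energy that comes to 0.6 kcal/mol between the separate, relaxed molecules of the two sides, in electronic energy at M06-2X/def2-TZVP//B3LYP-D3(BJ)/def2-SVP in the gas phase. From B3LYP-D3(BJ)/def2-SVP to M06-2X/def2-TZVP//B3LYP-D3(BJ)/def2-SVP the barrier, counted from the separated molecules, rises by 7.5 kcal/mol; both barriers are in electronic energy in the gas phase.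

What, finally, does ωB97M-V/def2-TZVP return? On the same geometries it yields a barrier that comes to 29.1 kcal/mol above the separated molecules, in electronic energy at ωB97M-V/def2-TZVP//B3LYP-D3(BJ)/def2-SVP in the gas phase, and for the whole step a reaction energy that comes to 0.6 kcal/mol between the separate, relaxed molecules of the two sides, in electronic energy at ωB97M-V/def2-TZVP//B3LYP-D3(BJ)/def2-SVP in the gas phase. From B3LYP-D3(BJ)/def2-SVP to ωB97M-V/def2-TZVP//B3LYP-D3(BJ)/def2-SVP the barrier, counted from the separated molecules, rises by 8.5 kcal/mol; both barriers are in electronic energy in the gas phase.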